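I start with the drawing: `C[Si](C)(C)[C:6]([CH:1]=[CH2:4])=[CH2:9].FC[CH:7]=[O:5]>>C[Si](C)(C)[C:6]1=[CH:1][CH2:4][C@@H:7](CF)[O:5][CH2:9]1`. C6 carries a trimethylsilyl group and is bonded to C9, a methylene end. C1 links C6 to C4, the other methylene end. In the second molecule a fluoromethyl group sits on C7, the aldehyde carbon, and O5 is double-bonded to C7.

Now I commit to the bonds. C4-C7 forms. C9-O5 forms. C1-C6 rises to a double bond. C4-C1 drops to a single bond. C6-C9 drops to a single bond. C7-O5 drops to a single bond. That closes a ring of six atoms. The step drawn here, read from left to right, is a hetero-Diels-Alder reaction of a diene with a heterodienophile.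

How high is the climb? The forecaster reasoned that the diene would be the electron-rich partner and the carbonyl the electron-poor one. It reasoned that the silyl group and the fluorine would both help the approach. It thought an aldehyde would still be a weaker dienophile than an activated alkene. The forecaster reasoned that no catalyst and no solvent would be there to help.

And the energy released? The forecaster reasoned that two pi bonds would be traded for two single bonds. It expected the step to be clearly downhill. It thought the strong carbonyl pi bond should make the step less downhill than an all-carbon case.

Now I need an energy. Here the level is ωB97M-V/def2-TZVP//B3LYP-D3(BJ)/def2-SVP in the gas phase, energies are told in electronic energy and a barrier is measured from the separated molecules, save where something else is named. The transition state computed for this step is the exo one. The calculation finds a 22.1 kcal/mol barrier at ωB97M-V/def2-TZVP//B3LYP-D3(BJ)/def2-SVP in the gas phase, in electronic energy, above the separated molecules. The blind forecast of 25.0 kcal/mol for the barrier in electronic energy above the separated molecules at ωB97M-V/def2-TZVP//B3LYP-D3(BJ)/def2-SVP in the gas phase proved 2.9 kcal/mol too high.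

Next I keep the geometries and change the level. Keeping the structures of the saddle point and of the minima on both sides as B3LYP-D3(BJ)/def2-SVP gave them, the barrier in electronic energy above the separated molecules in the gas phase is 15.8 kcal/mol at B3LYP-D3(BJ)/def2-SVP, 19.8 kcal/mol at B3LYP-D3(BJ)/def2-TZVP, 18.0 kcal/mol at M06-2X/6-31G(d), 22.2 kcal/mol at ωB97X-D/6-311+G(d,p) and 22.1 kcal/mol at ωB97M-V/def2-TZVP. I take each shift on its own. Going from B3LYP-D3(BJ)/def2-SVP to B3LYP-D3(BJ)/def2-TZVP//B3LYP-D3(BJ)/def2-SVP, in electronic energy in the gas phase, raises the barrier, counted from the separated molecules, by 4.0 kcal/mol. Going from B3LYP-D3(BJ)/def2-SVP to M06-2X/6-31G(d)//B3LYP-D3(BJ)/def2-SVP, in electronic energy in the gas phase, raises the barrier, counted from the separated molecules, by 2.2 kcal/mol. Going from B3LYP-D3(BJ)/def2-SVP to ωB97X-D/6-311+G(d,p)//B3LYP-D3(BJ)/def2-SVP, in electronic energy in the gas phase, raises the barrier, counted from the separated molecules, by 6.4 kcal/mol.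

Last I swap the medium. At B3LYP-D3(BJ)/def2-SVP, in electronic energy, a conductor-like polarizable continuum model of acetonitrile in place of the gas phase raises the barrier, counted from the separated molecules, by 1.1 kcal/mol. At B3LYP-D3(BJ)/def2-SVP, in electronic energy, the SMD (solvation model based on density) continuum model of acetonitrile in place of the gas phase moves the barrier, counted from the separated molecules, by 0.7 kcal/mol: the two values count as about the same. At B3LYP-D3(BJ)/def2-SVP, in electronic energy, a conductor-like polarizable continuum model of toluene in place of the gas phase moves the barrier, counted from the separated molecules, by 0.6 kcal/mol: the two values count as about the same. At B3LYP-D3(BJ)/def2-SVP, in electronic energy, the SMD (solvation model based on density) continuum model of toluene in place of the gas phase moves the barrier, counted from the separated molecules, by 0.3 kcal/mol: the two values count as about the same.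

Where does the step lead? The path has a -24.8 kcal/mol reaction energy at B3LYP-D3(BJ)/def2-SVP in the gas phase, in electronic energy, between the minima at the two ends of the path. It also has a -27.6 kcal/mol reaction energy at ωB97M-V/def2-TZVP//B3LYP-D3(BJ)/def2-SVP in the gas phase, in electronic energy, between the minima at the two ends of the path. The step has a -32.2 kcal/mol reaction energy at ωB97M-V/def2-TZVP//B3LYP-D3(BJ)/def2-SVP in the gas phase, in electronic energy, between the separate, relaxed molecules of the two sides. The blind forecast of -22.0 kcal/mol for the reaction energy in electronic energy between the separate, relaxed molecules of the two sides at ωB97M-V/def2-TZVP//B3LYP-D3(BJ)/def2-SVP in the gas phase proved 10.2 kcal/mol too high.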